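Look at the step as drawn, `C=[C:7]([C:4](N)=O)/[CH:2]=[N:6]/C>>C=[C:7]=[CH:2][N:6](C)[C:4](N)=O`, and start with the groups at the reacting atoms. C7 carries a methylene end through a double bond, and it carries the amide group through that group's carbonyl carbon, C4. C4 holds its oxygen and its amino group. Next to C7 stands C2, a carbon with one hydrogen, and C2 is joined by a double bond to N6, which bears a methyl group. Steps of two public data sets, computed anew, with the same pattern of forming, breaking and order-changing bonds between the same elements make up its class.

What is the reactant, then? It is an imine whose carbon, C2, is attached to the inner carbon of an alkene: a conjugated chain of two double bonds, with N6 at one end and the methylene carbon at the other, and a primary amide group on C7. Neither drawn molecule contains a ring.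

Which bonds change? Follow the labels. The amide group passes from carbon to nitrogen, across the chain C7, C2, N6. C4-C7 breaks. C4-N6 forms. C7-C2, a single bond in the reactant, rises to a double bond. C2-N6 drops to a single bond. So one bond forms, one breaks, and two change their order. What happens to the reacting atoms at the saddle point? There C4, C7, C2 and N6 form a ring of four atoms.

And what is new in the product? An allene runs from the methylene carbon through C7 to C2. C7 bears its two double bonds alone, and C2 keeps its hydrogen. N6 now bears the methyl group, C2 and C4, and you can read the new unit around C4 as a urea.

Geometries from B3LYP-D3(BJ)/def2-SVP; on them electronic energies in the gas phase, barriers from the minimum at the reactant end of the path. From M06-2X/def2-TZVP to ωB97M-V/def2-TZVP this step's barrier goes from 68.4 kcal/mol to 68.2 kcal/mol: by -0.2 kcal/mol. Among the 282 steps of its class computed alike the median move is -0.1 kcal/mol; between -0.8 kcal/mol and +1.0 kcal/mol lie eight of ten: this step lies inside that span. The class's median move, -0.1 kcal/mol, is small: what counts on a next step of this class computed alike is the allowance: the barrier at M06-2X/def2-TZVP with the median added came within 1.1 kcal/mol of the barrier at ωB97M-V/def2-TZVP in eight of ten or more of these steps. For this step too the sum came within the allowance: 68.3 kcal/mol, 0.1 kcal/mol from its barrier at ωB97M-V/def2-TZVP; taken as it is, the barrier at M06-2X/def2-TZVP misses that at ωB97M-V/def2-TZVP by 0.2 kcal/mol; this step is itself among the 282 steps counted.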